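Which bonds form and which break in `C[NH:1][N+:9]([O-:2])([C:14](N)=O)[CH3:7]>>C[NH:1][N:9]=[O:2].N[C:14](=O)[CH3:7]`? We read the two sides of the arrow against each other and mark the named atoms. One new bond appears: C7-C14 forms, joining a methyl carbon to a carbonyl carbon. Two bonds go: N9-C7 breaks and N9-C14 breaks, and N9 ends up with neither of the carbon groups it bore.

Let us look at the reactant more slowly. N9 stands at its centre with a formal plus charge and four neighbours: the oxygen O2 with its formal minus charge, the methyl carbon C7, the carbonyl carbon C14 of a primary amide group, and N1, which holds one hydrogen and a methyl group. On the right of the arrow N9 keeps N1 and O2 as its neighbours, N9-O2 rises to a double bond, and the formal charges on N9 and O2 are gone. We now have a nitroso group on N1, and N1 still holds its hydrogen and its methyl group. Also on the right stands acetamide: C14 keeps its oxygen and its amino group and now bears the methyl group C7. Read as a drawing, C7 changes partners, from N9 to C14. Three of the five named atoms here form a ring at the transition state, and a bond that changes lies outside it. The hydrogens of this drawing sit on the two methyl groups, on N1 and on the amino group of the amide.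

And which bonds form and which break in `C[C@@H:11]([OH:6])[CH2:13][C:3]#[CH:12]>>C[CH:11]=[O:6].[CH2:12]=[C:3]=[CH2:13]`? The reactant is a secondary alcohol with a terminal alkyne. C11 bears the hydroxyl group, a methyl group and one hydrogen, and the methylene carbon C13 links it to the triple bond between C3 and C12. One new bond appears: C12-H6 forms at the alkyne end. Two bonds go: O6-H6 breaks and C11-C13 breaks. Meanwhile C11-O6 rises to a double bond, C13-C3 rises to a double bond, and C3-C12, triple on the left, stands double on the right. On the right we find acetaldehyde, with C11 as its carbonyl carbon and O6 as its oxygen, and allene, with C3 in the middle between C12 and C13. Read as a drawing, H6 changes partners, from O6 to C12. At the transition state the reacting atoms form a ring of six atoms. C11 is a stereocentre on the left, and on the right it is a carbonyl carbon with no stereocentre left in the drawing. The hydrogens here sit on the methyl group, on C11, on O6, on C13 and on C12.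

Now we hold the two drawings side by side. In each, one bond forms and two bonds break. Each right side shows a new double bond to oxygen: nitrogen to oxygen in the nitroso group, carbon to oxygen in acetaldehyde. The first reaction moves a methyl carbon and the second reaction moves a hydrogen. The first reaction holds three nitrogens and the second reaction holds none, while the second reaction holds a triple bond between carbons and the first reaction has no carbon-carbon multiple bond at all. Looking along both drawings, we note that in the second reaction a hydrogen is among the atoms whose bonds form or break, in the first reaction none is; both start from one molecule and end as more than one; the two are paired because their electronic barriers lie within 5.0 kcal/mol, their heavy atoms within three, they share no molecule and are not of one class. The carbonyl group on C14 stands on both sides of the arrow. In the other drawing, the carbonyl group on C11 stands on the right alone, where the hydroxyl group stood on the left.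

Each barrier is counted from the minimum at the reactant end of the path; all stand at ωB97M-V/def2-TZVP on geometries from B3LYP-D3(BJ)/def2-SVP in the gas phase. A frequency calculation at B3LYP-D3(BJ)/def2-SVP gives the zero-point and thermal terms; the temperature is 298.15 K. The barrier of the first reaction, kind by kind, in kcal/mol: 46.2 (electronic energy), 43.5 (with zero-point energy), 43.9 (enthalpy), 43.1 (free energy, harmonic, 1 atm), 43.1 (free energy, low modes after Grimme, 1 M). For the second reaction, in kcal/mol: 45.4 in electronic energy, 40.4 with zero-point energy, 40.1 as an enthalpy, 40.7 as a free energy (harmonic, 1 atm), 40.7 as a free energy (low modes after Grimme, 1 M). A move of the standard state from 1 atm to 1 M changes neither free-energy barrier: one species goes in and one saddle point comes out in each reaction. What is left of the last step once the standard state is set aside, about 0.0 in the first reaction and about +0.1 kcal/mol in the second, is the low modes' treatment after Grimme.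

In electronic energy the two barriers lie within 1.0 kcal/mol of each other; in free energy (low modes after Grimme, 1 M) the first reaction's is the higher by 2.4 kcal/mol. Zero-point energy changes the first reaction's barrier less the second's by +2.3, the step to enthalpy by +0.7, the step to free energy by -1.4 and the last step by 0.0 kcal/mol: +1.6 kcal/mol in all, from +0.8 kcal/mol in electronic energy to +2.4 kcal/mol in free energy (low modes after Grimme, 1 M); a plus raises the first reaction's barrier against the second's. Of the four steps zero-point energy moves the gap most; among pairs of this kind (a hydrogen at the changing bonds in one reaction alone; both from one molecule to more than one) chosen as this one is, computed alike, in which one step leads at all, it is that step in 81 of every 100; what zero-point energy gives, the step to free energy takes back in part. With zero-point energy the second reaction's barrier changes by -5.0 and the first reaction's by -2.7 kcal/mol: the lower step is the second reaction's.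

O6-H6 sits in the hydroxyl group on C11, the carbon that also bears the methyl group. As drawn, the first reaction starts with nine bonds to hydrogen, the second with eight. Above 2,500 cm-1 the first reaction has nine modes in the reactant and nine at the saddle point, the second eight and seven; in both the first count equals the number of bonds to hydrogen atoms; O6-H6, the one bond to hydrogen that breaks in the second reaction, stands beside one such mode that is missing at its saddle point; the first reaction has no bond to hydrogen that breaks and keeps every such mode. The first reaction's zero-point step has +0.5 from the modes above 2,500 cm-1 and -3.2 kcal/mol from all other modes together, the second's -5.4 and +0.4 kcal/mol: the part of the modes above 2,500 cm-1 is the lower in the second reaction. The zero-point step is the lower where a hydrogen is among the atoms whose bonds form or break, as in 82 of 100 pairs of this kind; here every pair of the kind is counted, whichever step leads, and only the two zero-point steps are compared. The modes above 2,500 cm-1 are the stretches of the bonds to hydrogen; in the second reaction the hydrogen whose bond breaks has no such stretch at the saddle point, and that stretch's zero-point energy comes off the barrier; the modes above 2,500 cm-1 put 5.9 kcal/mol between the two zero-point steps, and all other modes together close 3.6 kcal/mol of that gap again.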